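Two bonds have to break in `N#C[C:7]1=[C:1](C#N)[C@H:10]2[CH2:2][CH2:8][C@@H:11]1[CH:4]=[C:6]2C=O>>N#C[c:7]1[c:1](C#N)[cH:10][c:6](C=O)[cH:4][cH:11]1.[CH2:2]=[CH2:8]`: C10-C2 and C11-C8. C8-C2 rises to a double bond, and the carbons C2 and C8 leave as ethylene, `C=C`. The ring through C1, C7, C11, C4, C6 and C10 remains as `N#C[c:7]1[cH:11][cH:4][c:6](C=O)[cH:10][c:1]1C#N`, with its cyano groups on C1 and C7 and its formyl group on C6.

The step drawn here, read from left to right, is a retro-Diels-Alder loss of an alkene from a bicyclooctadiene to an arene.

How high is the barrier of this step, and is that height one number or several? A convention has to be named before any value can stand: unless something else is named, barriers are counted from the reactant at its lowest located minimum and given in electronic energy, in the gas phase, at ωB97M-V/def2-TZVP//B3LYP-D3(BJ)/def2-SVP. The calculation finds a 36.8 kcal/mol barrier in electronic energy above the reactant at its lowest located minimum at ωB97M-V/def2-TZVP//B3LYP-D3(BJ)/def2-SVP in the gas phase.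

What happens to this value when the bare electronic energy gives way to other kinds of energy? The vibrational zero point comes in with a 33.8 kcal/mol barrier in electronic energy with zero-point energy above the reactant at its lowest located minimum at ωB97M-V/def2-TZVP//B3LYP-D3(BJ)/def2-SVP in the gas phase. The barrier, counted from the reactant at its lowest located minimum, falls by 3.0 kcal/mol when electronic energy with zero-point energy takes the place of electronic energy at B3LYP-D3(BJ)/def2-SVP in the gas phase. The thermal step beyond it brings a 34.2 kcal/mol barrier in enthalpy above the reactant at its lowest located minimum at ωB97M-V/def2-TZVP//B3LYP-D3(BJ)/def2-SVP in the gas phase.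

The height that enters a rate constant is the reversible work of carrying the reactant up to the saddle point at fixed temperature and pressure. For this step the calculation places it at a 33.5 kcal/mol barrier in free energy (harmonic, 1 atm) above the reactant at its lowest located minimum at ωB97M-V/def2-TZVP//B3LYP-D3(BJ)/def2-SVP in the gas phase. The barrier, counted from the reactant at its lowest located minimum, falls by 3.3 kcal/mol when free energy (harmonic, 1 atm) takes the place of electronic energy at B3LYP-D3(BJ)/def2-SVP in the gas phase.

Does the treatment of the low modes move that value? The answer stands in a 33.4 kcal/mol barrier in free energy (low modes after Grimme, 1 atm) above the reactant at its lowest located minimum at ωB97M-V/def2-TZVP//B3LYP-D3(BJ)/def2-SVP in the gas phase. And the standard state? The two remaining values are a 33.5 kcal/mol barrier in free energy (harmonic, 1 M) above the reactant at its lowest located minimum at ωB97M-V/def2-TZVP//B3LYP-D3(BJ)/def2-SVP in the gas phase and a 33.4 kcal/mol barrier in free energy (low modes after Grimme, 1 M) above the reactant at its lowest located minimum at ωB97M-V/def2-TZVP//B3LYP-D3(BJ)/def2-SVP in the gas phase.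

What do other levels give for the same structures? With the saddle point and the minima on both sides kept as optimised at B3LYP-D3(BJ)/def2-SVP, the barrier in electronic energy above the reactant at its lowest located minimum in the gas phase comes to 30.8 kcal/mol at B3LYP-D3(BJ)/def2-SVP, 30.5 kcal/mol at B3LYP-D3(BJ)/6-31G(d), 35.8 kcal/mol at M06-2X/6-31G(d) and 36.8 kcal/mol at ωB97M-V/def2-TZVP.

Each of these can be set against the level that produced the geometries. Going from B3LYP-D3(BJ)/def2-SVP to B3LYP-D3(BJ)/6-31G(d)//B3LYP-D3(BJ)/def2-SVP, in electronic energy in the gas phase, moves the barrier, counted from the reactant at its lowest located minimum, by 0.3 kcal/mol: the two values count as about the same. Going from B3LYP-D3(BJ)/def2-SVP to M06-2X/6-31G(d)//B3LYP-D3(BJ)/def2-SVP, in electronic energy in the gas phase, raises the barrier, counted from the reactant at its lowest located minimum, by 5.0 kcal/mol.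

Where does the step lead? The path has a reaction energy of 2.3 kcal/mol in electronic energy between the minima at the two ends of the path at B3LYP-D3(BJ)/def2-SVP in the gas phase. The path also has a reaction energy of 5.7 kcal/mol in electronic energy between the minima at the two ends of the path at ωB97M-V/def2-TZVP//B3LYP-D3(BJ)/def2-SVP in the gas phase.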